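`O=[C:9]1N[CH2:8][CH2:5][O:2]1`

Student: How much does the barrier for splitting formaldehyde out of this cyclic carbamate depend on the level at which I quote it?

Start with the bonds. C8-C9 forms. C5-C8 breaks, and C9-O2 breaks as well. C5-O2, drawn single in the reactant, rises to a double bond in the product. The whole step reads `O=[C:9]1N[CH2:8][CH2:5][O:2]1>>[O:2]=[CH2:5].O=[C:9]1N[CH2:8]1`. In the reactant `O=[C:9]1N[CH2:8][CH2:5][O:2]1` the five-membered ring runs from the carbonyl carbon C9 through nitrogen to C8, on to C5, then to O2 and back to C9. Once C5 and O2 let go of their ring neighbours, they leave as `[O:2]=[CH2:5]`. C8 and C9, each still bonded to nitrogen, join one another, so a three-membered ring closes, `O=[C:9]1N[CH2:8]1`. At the saddle point the reacting atoms C8, C5, O2 and C9 form a ring of four atoms.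

Now to your question. The saddle point and the minima on both sides of it were optimised at B3LYP-D3(BJ)/def2-SVP in the gas phase, and every other level is a single point on those structures. What does the dispersion term do to the climb? What happens on going to each of the two levels with the triple-zeta basis? How high is the barrier at each level?

A convention comes before any energy: what follows is electronic energy at B3LYP-D3(BJ)/def2-SVP in the gas phase wherever nothing else is named, with each barrier counted from the minimum at the reactant end of the path.

Take the dispersion term as the opening item: at B3LYP-D3(BJ)/def2-SVP, in electronic energy, the D3(BJ) dispersion term moves the barrier, counted from the minimum at the reactant end of the path, by 0.6 kcal/mol, which counts as about the same.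

Next comes the change of level. The calculation gives that going from B3LYP-D3(BJ)/def2-SVP to M06-2X/def2-TZVP//B3LYP-D3(BJ)/def2-SVP, in electronic energy in the gas phase, raises the barrier, counted from the minimum at the reactant end of the path, by 4.3 kcal/mol. For the remaining level, the calculation gives that going from B3LYP-D3(BJ)/def2-SVP to ωB97M-V/def2-TZVP//B3LYP-D3(BJ)/def2-SVP, in electronic energy in the gas phase, raises the barrier, counted from the minimum at the reactant end of the path, by 3.6 kcal/mol.

With the shifts told, we turn to the barriers themselves, for which the calculation gives that, keeping the structures of the saddle point and of the minima on both sides as B3LYP-D3(BJ)/def2-SVP gave them, the barrier in electronic energy above the minimum at the reactant end of the path in the gas phase is 105.9 kcal/mol at B3LYP-D3(BJ)/def2-SVP, 106.5 kcal/mol at B3LYP/def2-SVP, 110.2 kcal/mol at M06-2X/def2-TZVP and 109.5 kcal/mol at ωB97M-V/def2-TZVP.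

You may also ask what the step costs from end to end. At the geometry's own level the calculation gives a reaction energy in electronic energy between the minima at the two ends of the path at B3LYP-D3(BJ)/def2-SVP in the gas phase that comes to 63.5 kcal/mol. Leaving the dispersion term aside, it gives a reaction energy in electronic energy between the minima at the two ends of the path at B3LYP/def2-SVP//B3LYP-D3(BJ)/def2-SVP in the gas phase that comes to 62.2 kcal/mol. The next level in our order yields a reaction energy in electronic energy between the minima at the two ends of the path at M06-2X/def2-TZVP//B3LYP-D3(BJ)/def2-SVP in the gas phase that comes to 65.1 kcal/mol. The remaining one yields a reaction energy in electronic energy between the minima at the two ends of the path at ωB97M-V/def2-TZVP//B3LYP-D3(BJ)/def2-SVP in the gas phase that comes to 65.3 kcal/mol.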